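Good morning; today you and I take one saddle point and look at it at three levels. Here is the reaction as drawn: `COC(=O)C[C:2]#[N+:8][S-:6].C/[CH:9]=[CH:5]\C=O>>COC(=O)C[C:2]1=[N:8][S:6][C@@H:5](C=O)[C@H:9]1C`. What sits on the reacting atoms? On the left, C2 carries a methylene group, and that methylene carries the ester group. C2 is triple-bonded to N8, and N8 is bonded to S6, with the positive formal charge on N8 and the negative one on S6. In the second molecule, C9 carries a methyl group, C5 carries the aldehyde group, and a double bond joins C9 and C5.

As drawn, from left to right, this step is a 1,3-dipolar cycloaddition of a nitrile sulfide to an alkene.

What has to change? Two bonds form, C2-C9 and S6-C5, and you can count a five-membered ring in the drawn product, with C2, N8, S6, C5 and C9 as its members. C9-C5 drops to a single bond. C2-N8 is drawn triple on the left and double on the right.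

Where was the geometry found? The saddle point and the minima on both sides were optimised at B3LYP-D3(BJ)/def2-SVP, and each other level you meet today is a single point on those geometries. So what is open? How high is the barrier at each level? How far apart do the levels put it? What does the reaction energy come to?

For everything that follows, barriers are counted from the separated molecules; unless something else is named they are given in electronic energy, in the gas phase, at B3LYP-D3(BJ)/def2-SVP. What does a change of level do to the barrier? In the calculation, going from B3LYP-D3(BJ)/def2-SVP to M06-2X/def2-TZVP//B3LYP-D3(BJ)/def2-SVP, in electronic energy in the gas phase, raises the barrier, counted from the separated molecules, by 5.6 kcal/mol. For the second single point, going from B3LYP-D3(BJ)/def2-SVP to ωB97X-D/def2-SVP//B3LYP-D3(BJ)/def2-SVP, in electronic energy in the gas phase, raises the barrier, counted from the separated molecules, by 4.7 kcal/mol.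

And the barriers themselves? As computed, the barrier in electronic energy above the separated molecules in the gas phase, always with the saddle point and the minima on both sides as optimised at B3LYP-D3(BJ)/def2-SVP, comes to 2.2 kcal/mol at B3LYP-D3(BJ)/def2-SVP, 7.9 kcal/mol at M06-2X/def2-TZVP and 6.9 kcal/mol at ωB97X-D/def2-SVP.

Now the reaction energies, with the levels in the same order. The calculation has a reaction energy in electronic energy between the separate, relaxed molecules of the two sides at B3LYP-D3(BJ)/def2-SVP in the gas phase that comes to -44.0 kcal/mol. Next comes a reaction energy in electronic energy between the separate, relaxed molecules of the two sides at M06-2X/def2-TZVP//B3LYP-D3(BJ)/def2-SVP in the gas phase that comes to -47.3 kcal/mol. Last comes a reaction energy in electronic energy between the separate, relaxed molecules of the two sides at ωB97X-D/def2-SVP//B3LYP-D3(BJ)/def2-SVP in the gas phase that comes to -50.6 kcal/mol.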